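Notes to self on the oxetane closure. Start with what is drawn. The alkene partner is `C/[CH:1]=[CH:2]/N`: C1 carries a methyl group, C2 carries an amino group, and the two carbons share a double bond. The carbonyl partner is `N[CH:4]=[O:9]`: C4 carries an amino group and is doubly bonded to O9. The product `C[C@H:1]1[O:9][C@@H:4](N)[C@@H:2]1N` is a ring of four atoms made of three carbons and one oxygen, with the methyl group still on C1 and the two amino groups on the neighbouring carbons C2 and C4.

Bookkeeping from the drawings: C2-C4 forms and C1-O9 forms. C2-C1 drops to a single bond, and C4-O9 drops to a single bond as well. At the saddle point the reacting atoms make a ring of four.

What would one expect with only the drawings in hand? The forecaster reasoned that two pi bonds should not join in a symmetric way, so polarity should shape the path. It mistakenly thought that the amino group of the alkene partner would make C2 the nucleophilic carbon, which in this enamine is really the far carbon C1, and it took C4 to be the electrophilic site. The carbon-carbon bond was therefore expected to come first, with positive charge expected at C1 and negative charge expected on O9. The forecaster pictured O9 closing onto C1 only afterwards, on the descent, so that a single saddle would be crossed in two stages. The forecaster argued that the barrier should suffer from a carbonyl carbon dulled by its own amino group, from the small ring being built, and from the lack of a solvent to help charge separation. The forecaster judged that the reaction would release hardly any energy, so the saddle point should sit late.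

Now the path itself, from the reactant end. Conventions for everything below: the level is B3LYP-D3(BJ)/def2-SVP in the gas phase and the energies are given in electronic energy, unless something else is named; a barrier is counted from the complex of the two partners. Also, the bond orders are of Wiberg's kind, in the IAO basis.

On the way up, the thing to look at is how the two new contacts stand relative to each other: at 23% of the stretch of the path in which the bonds change the electronic energy at B3LYP-D3(BJ)/def2-SVP in the gas phase is 62.3 kcal/mol above the complex of the two partners, with C2-C4 at 2.15 Å (bond order 0.15), C1-O9 at 2.05 Å (0.14).

Where is the top? In the calculation, the transition state comes at 41% of the stretch of the path in which the bonds change. The height of that point comes out as a barrier of 70.4 kcal/mol in electronic energy above the complex of the two partners at B3LYP-D3(BJ)/def2-SVP in the gas phase. A single point on the same geometry gives a barrier of 69.0 kcal/mol in electronic energy above the complex of the two partners at ωB97M-V/def2-TZVP//B3LYP-D3(BJ)/def2-SVP in the gas phase. On the height, the blind forecast of 36.0 kcal/mol for the barrier in electronic energy above the complex of the two partners at B3LYP-D3(BJ)/def2-SVP in the gas phase came out 34.4 kcal/mol too low.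

As to where the saddle sits, the blind forecast that the transition state would be late does not hold: judged by how far the bond changes have come, the transition state is central.

Past the top, check the same two contacts again on the product side: at 72% of the stretch of the path in which the bonds change the electronic energy at B3LYP-D3(BJ)/def2-SVP in the gas phase is 51.4 kcal/mol above the complex of the two partners, with C2-C4 at 1.81 Å (bond order 0.78), C1-O9 at 1.74 Å (0.77).

Two midpoints are worth noting for the sequence: C2-C4 reaches half of its change at 44% of the stretch of the path in which the bonds change, and C1-O9 reaches half of its change at 46% of that stretch. The blind forecast that C2-C4 would change before C1-O9 along the path does not hold: along the path C2-C4 and C1-O9 change together.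

What remains is the overall shape of the path: the forecast that the path would run in two stages does not hold: along the path the bonds change in one stage.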